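Start from the drawing: `CCC[C:9](=[CH2:7])[O:4][B:1](C)C.[CH2:8]=[O:5]>>CCC[C:9]([CH2:7][CH2:8][O:5][B:1](C)C)=[O:4]`. C9 carries a propyl chain and O4, and O4 carries B1 with its two methyl groups. C7 is a methylene end on C9. The partner `[CH2:8]=[O:5]` has only hydrogens on C8 beside O5. Two bonds form, C7-C8 and B1-O5, and O4-B1 breaks. Read off the drawing, C9-O4 rises to a double bond, C7-C9 drops to a single bond and O5-C8 drops to a single bond. At the saddle point the reacting atoms form a ring of six, a chair.

The step drawn here, read from left to right, is an aldol addition of a boron enolate to an aldehyde over a ring of six in which boron passes from the enolate's oxygen to the aldehyde's.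

The forecaster reasoned that O5 would donate into the empty orbital on B1 and make C8 a better electrophile. It reasoned that a closed cycle would keep charge build-up small. The forecaster thought C7 and C8 were both unhindered. The propyl chain was thought to be remote. All of this should push the barrier down. For the energy of the whole step, the forecaster reasoned that two pi bonds would be traded for a carbon-carbon sigma bond and a carbon-oxygen pi bond. O4 should end up in a much stronger ketone carbonyl. Boron would simply swap one oxygen for another. The step should therefore run strongly downhill.

Now the height of the saddle point. For these notes, energies are given in electronic energy at ωB97M-V/def2-TZVP//B3LYP-D3(BJ)/def2-SVP in the gas phase, unless something else is named, and a barrier is counted from the separated molecules. The calculation places the saddle point at a barrier of 0.9 kcal/mol in electronic energy above the separated molecules at ωB97M-V/def2-TZVP//B3LYP-D3(BJ)/def2-SVP in the gas phase.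

The blind forecast of 8.0 kcal/mol for the barrier in electronic energy above the separated molecules at ωB97M-V/def2-TZVP//B3LYP-D3(BJ)/def2-SVP in the gas phase lies 7.1 kcal/mol over the calculated value.

The two partners also meet in a complex on the way in, and from there the climb comes to a barrier of 5.2 kcal/mol in electronic energy above the complex of the two partners at ωB97M-V/def2-TZVP//B3LYP-D3(BJ)/def2-SVP in the gas phase.

Next on the ladder stands a barrier of 3.8 kcal/mol in electronic energy with zero-point energy above the separated molecules at ωB97M-V/def2-TZVP//B3LYP-D3(BJ)/def2-SVP in the gas phase. Then comes a barrier of 2.3 kcal/mol in enthalpy above the separated molecules at ωB97M-V/def2-TZVP//B3LYP-D3(BJ)/def2-SVP in the gas phase. The next rung is a barrier of 16.5 kcal/mol in free energy (harmonic, 1 atm) above the separated molecules at ωB97M-V/def2-TZVP//B3LYP-D3(BJ)/def2-SVP in the gas phase. The treatment of the low modes brings a barrier of 16.2 kcal/mol in free energy (low modes after Grimme, 1 atm) above the separated molecules at ωB97M-V/def2-TZVP//B3LYP-D3(BJ)/def2-SVP in the gas phase.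

The standard state of a dissolved species is the reference concentration that its free energy refers to, in place of a reference pressure.

On the molar footing the saddle point stands at a barrier of 14.6 kcal/mol in free energy (harmonic, 1 M) above the separated molecules at ωB97M-V/def2-TZVP//B3LYP-D3(BJ)/def2-SVP in the gas phase. The ladder closes with a barrier of 14.3 kcal/mol in free energy (low modes after Grimme, 1 M) above the separated molecules at ωB97M-V/def2-TZVP//B3LYP-D3(BJ)/def2-SVP in the gas phase.

Last, where the step leads. The path has a reaction energy in electronic energy between the minima at the two ends of the path at ωB97M-V/def2-TZVP//B3LYP-D3(BJ)/def2-SVP in the gas phase that comes to -31.3 kcal/mol. It also has a reaction energy in electronic energy between the minima at the two ends of the path at B3LYP-D3(BJ)/def2-SVP in the gas phase that comes to -30.7 kcal/mol. The step has a reaction energy in electronic energy between the separate, relaxed molecules of the two sides at ωB97M-V/def2-TZVP//B3LYP-D3(BJ)/def2-SVP in the gas phase that comes to -35.7 kcal/mol. The blind forecast of -30.0 kcal/mol for the reaction energy in electronic energy between the separate, relaxed molecules of the two sides at ωB97M-V/def2-TZVP//B3LYP-D3(BJ)/def2-SVP in the gas phase lies 5.7 kcal/mol over the calculated value.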